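`C=[C:4]1N=[CH:9][O:2][C:6]1=O`

Which of the bonds C4-C9, C6-C4 and C9-O2 are made, and which are broken, in `C=[C:4]1N=[CH:9][O:2][C:6]1=O>>O=[C:6]=[O:2].C=[C:4]1N=[CH:9]1`? This step is classed by the bonds that change in it: a carbon-carbon bond forms, a carbon-carbon bond breaks, a carbon-oxygen bond breaks and a carbon-oxygen single bond becomes a double bond; the other members are steps that start from one molecule, taken from two public data sets and computed anew, that share this pattern. For the class it counts which bonds change and which of them share an atom, nothing else in the molecule; no member has more than 10 non-hydrogen atoms.

What is the reactant? It is a single five-membered ring that runs from C4 through the ring nitrogen to C9, on to O2, then to C6 and back to C4. C4 carries an exocyclic methylene group and a single bond to the ring nitrogen. C9 carries one hydrogen and a double bond to that nitrogen. C6 is a carbonyl carbon, and O2 is the ring oxygen that links it to C9.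

What happens at these atoms? C6-C4 breaks and C9-O2 breaks, and these two cuts take C6 and O2 out of the ring as one unit with the carbonyl oxygen. C6-O2 rises to a double bond. C4-C9 forms. At the saddle point the reacting atoms form a ring of four atoms.

What comes out? One product is carbon dioxide, in which C6 now bears O2 and the former carbonyl oxygen, each by a double bond. The other is a new ring of three atoms, closed by C4-C9, in which C4 is now bonded to C9 and C9 no longer bears an oxygen.

Counted from the minimum at the reactant end of the path: electronic energies, gas phase, geometries from B3LYP-D3(BJ)/def2-SVP throughout. 92.6 kcal/mol at M06-2X/def2-TZVP, 91.3 kcal/mol at ωB97M-V/def2-TZVP: this step's barrier moves by -1.3 kcal/mol between the two. Over 107 steps of the class, computed alike, that change has a median of -1.2 kcal/mol; its middle eight tenths run from -2.2 kcal/mol to 0.0 kcal/mol: this step lies inside that span. To estimate the barrier at ωB97M-V/def2-TZVP of a next step computed alike, take its barrier at M06-2X/def2-TZVP, add the median of the class and keep 1.2 kcal/mol as allowance; eight of ten or more of the counted steps lay inside. For this step the sum of 92.6 kcal/mol and the median is 91.4 kcal/mol; the barrier at ωB97M-V/def2-TZVP is 91.3 kcal/mol, 0.1 kcal/mol away, within the allowance; without the median the distance is 1.3 kcal/mol. This step belongs to the 107 steps counted.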